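Student: How high is the barrier of this step, when one saddle point can be quoted as so many different numbers?

Tutor: Begin with the drawing: `CCC(=O)c1cc[n:4]cc1.C[C:1]1(C(F)(F)F)[O:3][O:9]1>>CCC(=O)c1cc[n+:4]([O-:3])cc1.C[C:1](C(F)(F)F)=[O:9]`. N4 is a pyridine ring nitrogen with no substituent on it, and a propanoyl group sits on the ring carbon opposite. C1 carries a methyl group and a trifluoromethyl group, and it shares a three-membered ring with O3 and O9. As drawn, from left to right, this step is an oxidation of a pyridine at nitrogen to its N-oxide by a dioxirane. As drawn, N4-O3 forms, O3-O9 and O3-C1 break, and O9-C1 rises to a double bond.

What might one foresee from these structures alone? The forecaster reasoned that the trifluoromethyl group should make O3 more electrophilic and weaken the ring bonds. The forecaster argued that the propanoyl group should pull density from the ring and raise the barrier a little, but that this should fall short of offsetting so reactive an oxidant. The forecaster expected the step to run strongly downhill, since a three-membered ring with a weak oxygen-oxygen bond would give way to the carbon-oxygen double bond of a ketone and a reasonably strong nitrogen-oxygen bond.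

Now we need a convention for the numbers. For what follows, here the level is ωB97M-V/def2-TZVP//B3LYP-D3(BJ)/def2-SVP in the gas phase, energies are told in electronic energy and a barrier is measured from the separated molecules, save where something else is named. The calculation gives a barrier that comes to 15.2 kcal/mol in electronic energy above the separated molecules at ωB97M-V/def2-TZVP//B3LYP-D3(BJ)/def2-SVP in the gas phase. The blind forecast of 11.0 kcal/mol for the barrier in electronic energy above the separated molecules at ωB97M-V/def2-TZVP//B3LYP-D3(BJ)/def2-SVP in the gas phase was 4.2 kcal/mol too low.

That value is only the first in a series of kinds of energy, so let us walk along it. Zero-point energy is the vibrational energy that a molecule keeps even in its lowest vibrational state. With that term included, the step has a barrier that comes to 15.5 kcal/mol in electronic energy with zero-point energy above the separated molecules at ωB97M-V/def2-TZVP//B3LYP-D3(BJ)/def2-SVP in the gas phase. Enthalpy brings a barrier that comes to 15.6 kcal/mol in enthalpy above the separated molecules at ωB97M-V/def2-TZVP//B3LYP-D3(BJ)/def2-SVP in the gas phase. Harmonic free energy yields a barrier that comes to 27.7 kcal/mol in free energy (harmonic, 1 atm) above the separated molecules at ωB97M-V/def2-TZVP//B3LYP-D3(BJ)/def2-SVP in the gas phase. Treating the low modes separately yields a barrier that comes to 29.1 kcal/mol in free energy (low modes after Grimme, 1 atm) above the separated molecules at ωB97M-V/def2-TZVP//B3LYP-D3(BJ)/def2-SVP in the gas phase. The last choice of this kind is the standard state. Harmonic modes then give a barrier that comes to 25.8 kcal/mol in free energy (harmonic, 1 M) above the separated molecules at ωB97M-V/def2-TZVP//B3LYP-D3(BJ)/def2-SVP in the gas phase. The low-mode treatment then gives a barrier that comes to 27.2 kcal/mol in free energy (low modes after Grimme, 1 M) above the separated molecules at ωB97M-V/def2-TZVP//B3LYP-D3(BJ)/def2-SVP in the gas phase.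

Next comes the starting point of the count. The minimum at the reactant end of the path is the complex of the two partners, and it offers a second start. From there the step has a barrier that comes to 18.7 kcal/mol in electronic energy above the complex of the two partners at ωB97M-V/def2-TZVP//B3LYP-D3(BJ)/def2-SVP in the gas phase. In free energy the same start gives a barrier that comes to 21.2 kcal/mol in free energy (harmonic, 1 M) above the complex of the two partners at ωB97M-V/def2-TZVP//B3LYP-D3(BJ)/def2-SVP in the gas phase.

Last comes where the step leads. The blind forecast of -58.0 kcal/mol for the reaction energy in electronic energy between the separate, relaxed molecules of the two sides at ωB97M-V/def2-TZVP//B3LYP-D3(BJ)/def2-SVP in the gas phase was 28.5 kcal/mol too low. The step has a reaction energy that comes to -29.5 kcal/mol in electronic energy between the separate, relaxed molecules of the two sides at ωB97M-V/def2-TZVP//B3LYP-D3(BJ)/def2-SVP in the gas phase. The path shows a reaction energy that comes to -31.9 kcal/mol in electronic energy between the minima at the two ends of the path at ωB97M-V/def2-TZVP//B3LYP-D3(BJ)/def2-SVP in the gas phase. The calculation also holds a reaction energy that comes to -38.9 kcal/mol in electronic energy between the minima at the two ends of the path at B3LYP-D3(BJ)/def2-SVP in the gas phase.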